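`N#C[C:1]1(C#N)[CH2:4][N:6]1c1ccc(-c2cc(F)cc(F)c2)cc1`

Note to self, on the three-membered ring with the two cyano groups. C1 carries both cyano groups and has no hydrogen; its other two bonds go to C4 and N6, the remaining ring atoms. C4 is a plain methylene with two hydrogens. N6 carries a phenyl ring, and at the para position of that ring sits a second phenyl ring bearing two fluorine atoms.

The step as drawn: `N#C[C:1]1(C#N)[CH2:4][N:6]1c1ccc(-c2cc(F)cc(F)c2)cc1>>N#C[C-:1](C#N)[N+:6](c1ccc(-c2cc(F)cc(F)c2)cc1)=[CH2:4]`.

The step drawn here, read from left to right, is a ring opening of an aziridine to an azomethine ylide.

Reading the two sides against each other: C1-C4 breaks, and the ring is gone. N6-C4 rises to a double bond. N6 now links C1 and C4, with a formal plus charge on N6 and a formal minus charge on C1. Both cyano groups stay on C1 and the aryl substituent stays on N6. Nothing leaves and nothing joins, so the two sides are isomers.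

What to pin down: how high is the saddle point above the ring? How far does that number move with the level of theory, and how far with the medium? And where does the path end relative to its start?

One saddle point can carry several numbers, all of them correct. Convention for these notes: energies are given in electronic energy at ωB97M-V/def2-TZVP//B3LYP-D3(BJ)/def2-SVP in the gas phase, unless something else is named, and a barrier is counted from the reactant at its lowest located minimum. For the opening of C1-C4, the calculation finds a barrier in electronic energy above the reactant at its lowest located minimum at ωB97M-V/def2-TZVP//B3LYP-D3(BJ)/def2-SVP in the gas phase that comes to 32.6 kcal/mol.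

Next, the level of theory. Side by side in the calculation, with the saddle point and the minima on both sides kept as optimised at B3LYP-D3(BJ)/def2-SVP, the barrier in electronic energy above the reactant at its lowest located minimum in the gas phase comes to 24.5 kcal/mol at B3LYP-D3(BJ)/def2-SVP, 25.5 kcal/mol at B3LYP/6-31G(d), 32.6 kcal/mol at M06-2X/def2-TZVP and 32.6 kcal/mol at ωB97M-V/def2-TZVP. Written as shifts for later use, going from B3LYP-D3(BJ)/def2-SVP to B3LYP/6-31G(d)//B3LYP-D3(BJ)/def2-SVP, in electronic energy in the gas phase, raises the barrier, counted from the reactant at its lowest located minimum, by 1.1 kcal/mol. Likewise, going from B3LYP-D3(BJ)/def2-SVP to M06-2X/def2-TZVP//B3LYP-D3(BJ)/def2-SVP, in electronic energy in the gas phase, raises the barrier, counted from the reactant at its lowest located minimum, by 8.2 kcal/mol.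

Last for the barrier come four computed shifts. To start with, going from the gas phase to a conductor-like polarizable continuum model of acetonitrile at B3LYP-D3(BJ)/def2-SVP, in electronic energy, lowers the barrier, counted from the reactant at its lowest located minimum, by 2.1 kcal/mol. Next to that, going from the gas phase to the SMD (solvation model based on density) continuum model of acetonitrile at B3LYP-D3(BJ)/def2-SVP, in electronic energy, lowers the barrier, counted from the reactant at its lowest located minimum, by 1.9 kcal/mol. Then, going from the gas phase to a conductor-like polarizable continuum model of toluene at B3LYP-D3(BJ)/def2-SVP, in electronic energy, moves the barrier, counted from the reactant at its lowest located minimum, by 0.9 kcal/mol, which counts as about the same. And finally, going from the gas phase to the SMD (solvation model based on density) continuum model of toluene at B3LYP-D3(BJ)/def2-SVP, in electronic energy, lowers the barrier, counted from the reactant at its lowest located minimum, by 1.3 kcal/mol.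

That leaves the far end of the path, the open-chain structure with its two formal charges. The step has a reaction energy of 6.9 kcal/mol in electronic energy between the minima at the two ends of the path at ωB97M-V/def2-TZVP//B3LYP-D3(BJ)/def2-SVP in the gas phase. The calculation shows a reaction energy of -1.2 kcal/mol in electronic energy between the minima at the two ends of the path at B3LYP-D3(BJ)/def2-SVP in the gas phase.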